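Which bonds have to be made and broken, and between which labelled atoms, in `O=c1o[cH:7][cH:9][cH:6][cH:8]1.C[C:3](C)=[CH:4]C#N>>C[C:3]1(C)[C@H:8]2C(=O)O[C@H:7]([CH:9]=[CH:6]2)[C@@H:4]1C#N`? As drawn, from left to right, this step is a Diels-Alder reaction of a 2-pyrone with an alkene. C8-C3 and C7-C4 are the two bonds that form, each joining a ring carbon of the pyrone to a carbon of the alkene. No bond breaks; the other four changes are changes of order. C3-C4 drops to a single bond, C9-C7 drops to a single bond, C8-C6 drops to a single bond, and C6-C9 rises to a double bond.

The pyrone `O=c1[cH:8][cH:6][cH:9][cH:7]o1` is a six-membered ring of five carbons and one oxygen. The ring oxygen is bonded to C7 and to the carbonyl carbon, and the carbonyl carbon is bonded to C8. C7, C9, C6 and C8 make a chain of four ring carbons, each bearing one hydrogen, and the two ends of this chain, C7 and C8, are the atoms that take up the new bonds. The alkene `C[C:3](C)=[CH:4]C#N` has two unlike ends: C3 bears two methyl groups, and C4 bears one hydrogen and the cyano group. C8, beside the carbonyl carbon, meets C3, the end with the methyl groups; C7, beside the ring oxygen, meets C4, the end with the cyano group.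

The product `C[C:3]1(C)[C@@H:8]2[CH:6]=[CH:9][C@@H:7](OC2=O)[C@@H:4]1C#N` is bicyclic, and its new ring is the six-membered carbon ring C3, C4, C7, C9, C6, C8. C7 and C8 are its bridgeheads, linked by three bridges: C6-C9, C3-C4, and the ring oxygen with the carbonyl carbon. C7 now bears one hydrogen, the ring oxygen, C9 and C4; C8 bears one hydrogen, the carbonyl carbon, C6 and C3; C3 keeps its two methyl groups and C4 its hydrogen and cyano group.

Electronic energies in the gas phase, barriers from the separated molecules; both levels on geometries from B3LYP-D3(BJ)/def2-SVP. +4.4 kcal/mol: by so much this step's barrier moves from B3LYP-D3(BJ)/def2-SVP, 18.7 kcal/mol, to B3LYP-D3(BJ)/def2-TZVP, 23.1 kcal/mol. The 36 steps of its class computed alike show +4.8 kcal/mol in the median for that change, eight of ten between +3.5 kcal/mol and +6.1 kcal/mol: this step lies inside that span. Add the class's median to a barrier at B3LYP-D3(BJ)/def2-SVP: in eight of ten or more of these steps the sum lay within 1.3 kcal/mol of the barrier at B3LYP-D3(BJ)/def2-TZVP; on a next step of the class allow for as much. For this step too the sum came within the allowance: 23.5 kcal/mol, 0.4 kcal/mol from its barrier at B3LYP-D3(BJ)/def2-TZVP; taken as it is, the barrier at B3LYP-D3(BJ)/def2-SVP misses that at B3LYP-D3(BJ)/def2-TZVP by 4.4 kcal/mol; this step is one of the 36 steps counted.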